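I start from the drawing: `CC(C)C[C:3]([C-:1](C#N)[N+:2](C)=[CH2:7])=[O:5]>>CC(C)C[C:3]1=[C:1](C#N)[N:2](C)[CH2:7][O:5]1`. C1 carries the formal negative charge, and the cyano group sits on it. N2 carries the formal positive charge, with a methyl group on it and the methylene end C7 double-bonded to it. C3 is the carbonyl carbon: it is bonded to C1, and it holds O5 and a branched alkyl chain. As drawn, from left to right, this step is a ring closure of an acyl azomethine ylide to a 4-oxazoline.

Now I write down what has to change. C7-O5 forms. N2-C7 drops to a single bond. C3-O5 drops to a single bond. C1-C3 rises to a double bond. The product holds a ring of five atoms, and both formal charges are gone.

That leaves me with open questions. Does the path stop at an intermediate on the way? How long is the new bond at the saddle point? What happens to the charge on the two atoms that meet? How high is the climb?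

I take the shape of the path now. The path runs in one stage.

Next, the geometry. The optimised saddle point has a single imaginary frequency of 264i cm-1 and shows a C7-O5 distance of 2.05 Å at the transition state. The ring closes with a C7-O5 distance of 1.45 Å at the product end of the path.

A distance alone is too little for me, so I turn to bonding. By bond order is meant the Wiberg bond order in the IAO basis, by charge the IAO charge, at B3LYP-D3(BJ)/def2-SVP. The new bond shows a bond order of 0.37 for C7-O5 at the transition state, and C7-O5 stands at 33% of its change in bond order. The saddle point is early.

What about the bonds around it? The same structure carries a bond order of 1.45 for N2-C7 at the transition state, a bond order of 1.45 for C3-O5 and a bond order of 1.34 for C1-C3.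

On to the charges of the meeting atoms. For the carbon I have a charge of -0.19 e on C7 at the reactant end of the path and a charge of -0.02 e on C7 at the transition state. For the oxygen I have a charge of -0.48 e on O5 at the reactant end of the path and a charge of -0.45 e on O5 at the transition state.

Now I need the energies. Unless something else is named, an energy here is an enthalpy at ωB97M-V/def2-TZVP on geometries from B3LYP-D3(BJ)/def2-SVP in the gas phase, and a barrier is counted from the minimum at the reactant end of the path. For the climb, the calculation gives a 6.6 kcal/mol barrier in enthalpy above the minimum at the reactant end of the path at ωB97M-V/def2-TZVP//B3LYP-D3(BJ)/def2-SVP in the gas phase. Where does the step end? It closes with a reaction energy of -9.2 kcal/mol in enthalpy between the minima at the two ends of the path at ωB97M-V/def2-TZVP//B3LYP-D3(BJ)/def2-SVP in the gas phase.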